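I start with what hangs on the reacting atoms in this reaction: `COc1ccc([C:6](=O)[O:8]/[C:1](C)=[N:3]/C)cc1>>COc1ccc([C:6](=O)[N:3](C)[C:1](C)=[O:8])cc1`. The step drawn here, read from left to right, is a Mumm rearrangement. C1 carries a methyl group and sits between two heteroatoms: it is double-bonded to N3 and single-bonded to O8. N3 has a methyl group as its one substituent besides C1. O8 bridges C1 and C6. C6 is a carbonyl carbon: it has a double bond to an oxygen that carries no label, and it is joined to an aromatic ring with a methoxy group para to C6. None of the reacting atoms bears a hydrogen. The reactant has one carbon-nitrogen double bond and an oxygen shared by two carbons, and N3 lies three bonds away from C6 along the chain through C1 and O8.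

Between the two drawings, one bond forms and one breaks. N3-C6 forms, and O8-C6 breaks. C1-O8 rises to a double bond, and C1-N3 drops to a single bond. The aromatic ring, its methoxy group, the unlabelled carbonyl oxygen and the methyl groups on C1 and N3 are drawn the same on each side. What is new in the product is a nitrogen with three carbons on it: N3 bears its methyl group, C1 and C6, and carries no double bond. C1 now bears its methyl group, N3 and O8 as a carbonyl oxygen, which puts two carbonyl groups on one nitrogen, an imide.

Electronic energies in the gas phase, barriers from the reactant at its lowest located minimum; both levels on geometries from B3LYP-D3(BJ)/def2-SVP. Between M06-2X/def2-TZVP and ωB97M-V/def2-TZVP this step's barrier moves by -2.8 kcal/mol: from 25.8 kcal/mol to 23.0 kcal/mol. Eight of ten of the 52 steps of its class computed alike show a move between -2.9 kcal/mol and -2.1 kcal/mol, with a median of -2.5 kcal/mol: this step lies inside that span. Add the class's median to a barrier at M06-2X/def2-TZVP: in eight of ten or more of these steps the sum lay within 0.4 kcal/mol of the barrier at ωB97M-V/def2-TZVP; on a next step of the class allow for as much. This step's own sum, 23.3 kcal/mol, misses its barrier at ωB97M-V/def2-TZVP by 0.3 kcal/mol: within the allowance; with nothing added the two barriers lie 2.8 kcal/mol apart; this step is one of the 52 steps counted.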